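`COc1ccc([C:1]#[C:2][CH2:9][O:8][S@:5](C)=O)cc1>>COc1ccc([C:1](=[C:2]=[CH2:9])[S@@:5](C)(=O)=[O:8])cc1`

`C[S@@:5](=O)[O:8][CH2:9][C:2]#[C:1]c1cccc(Cl)c1>>C[S@@:5](=O)(=[O:8])[C:1](c1cccc(Cl)c1)=[C:2]=[CH2:9]`

Each of the two reactions drawn here, read from left to right, is a [2,3] rearrangement of a propargyl sulfinate to an allenyl sulfone.

The single change between the two structures lies in the aryl group on C1: the 4-methoxyphenyl member has a methoxy group para to the ring carbon bonded to C1, and the 3-chlorophenyl member has a chlorine atom meta to that ring carbon. Each reactant is a propargyl sulfinate. Its chain runs from C1 through the triple bond to C2, on to the methylene carbon C9, and then to O8 and S5; S5 also carries a methyl group and a terminal oxygen. In both reactions C1-S5 forms and C9-O8 breaks in the same step. C2-C9 rises to a double bond, and O8-S5 rises to a double bond. C1-C2, a triple bond in the reactant, is a double bond in the product. At the transition state the reacting atoms form a ring of five atoms. The aryl group is attached directly to C1, an atom that gains a bond, while the methoxy group and the chlorine atom stand on ring carbons, away from the reacting atoms. Each product is an allenyl sulfone: C1, C2 and C9 make up the allene, with a methylene end at C9. C1 bears the aryl group and S5, and S5 holds a methyl group and two oxygens, O8 among them.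

Every barrier below is computed at B3LYP-D3(BJ)/def2-SVP in the gas phase; a barrier means, for both members, the height above the reactant at its lowest located minimum; a gap is called only where it is larger than 1.0 kcal/mol; both kinds of energy rest on the geometries computed at B3LYP-D3(BJ)/def2-SVP, and the harmonic frequencies are computed there too; a free energy here means 298.15 K and an ideal gas at 1 atm for every molecule. In electronic energy one finds a barrier of 34.4 kcal/mol for the 4-methoxyphenyl member and of 33.4 kcal/mol for the 3-chlorophenyl member; at 1.0 kcal/mol apart the two are too close to call. In free energy the barrier is 34.4 kcal/mol for the 4-methoxyphenyl member and 35.8 kcal/mol for the 3-chlorophenyl member; the gap is 1.4 kcal/mol, and the lower barrier is the 4-methoxyphenyl member's. From electronic energy to free energy the 4-methoxyphenyl member's barrier moves by 0.0 kcal/mol and the 3-chlorophenyl member's by +2.4 kcal/mol; taken as the 3-chlorophenyl member's barrier less the 4-methoxyphenyl member's, the gap is -1.0 kcal/mol in electronic energy and +1.4 kcal/mol in free energy, a move of 2.4 kcal/mol. Taking the counted pairs of the class together, 39 pairs of 33 reactions, the same change of the kind of energy moves a barrier by 1.1 kcal/mol in the median and a pair's gap by 0.5 kcal/mol, sizes without sign; eight of ten gaps move by 1.6 kcal/mol or less; the order that is called in electronic energy, in 13 pairs, stands in free energy in 10, is turned round in none and is too close to call in 3; this pair is among those counted. As for a further pair of this class, carry the gap over from electronic energy to free energy unchanged and allow 1.6 kcal/mol, which covers eight cases of ten; the barriers themselves move at least twice as far: 1.1 kcal/mol in the median against 0.5 kcal/mol; what is counted is how the change of the kind of energy carries through a pair, not the error of the harmonic treatment. With 2.4 kcal/mol, the move of this pair's gap lies beyond the 1.6 kcal/mol that eight of ten keep; too close to call in electronic energy, the pair's order is called in free energy: the 4-methoxyphenyl member has the lower barrier.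

How often such an estimate holds was counted on some computed cases of the class; for further cases it may hold less often.

Oxidised sulfur needs a larger basis than def2-SVP. Outside that comparison, on the same geometries, the more reliable ωB97M-V/def2-TZVP gives electronic barriers of 34.9 kcal/mol for the 4-methoxyphenyl member and 27.9 kcal/mol for the 3-chlorophenyl member. By those values the 3-chlorophenyl member has the lower barrier. In free energy, by the same corrections as above, they become 34.9 kcal/mol for the 4-methoxyphenyl member and 30.3 kcal/mol for the 3-chlorophenyl member, so there the 3-chlorophenyl member has the lower barrier, the reverse of the order found above.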